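`C=C(C)[CH2:5][NH:6][CH2:7][C:4](N)=O`

C5 carries the isopropenyl group and is bonded to the amine nitrogen N6. N6 also carries C7, and C7 is bonded to C4, the carbon of the amide group, which holds an amino group and the carbonyl oxygen. The step as drawn is `C=C(C)[CH2:5][NH:6][CH2:7][C:4](N)=O>>C=C(C)/[CH:5]=[NH+:6]\[CH2-:7].N[CH:4]=O`. H5 leaves C5 and ends on C4: C4-H5 forms, C5-H5 breaks and C7-C4 breaks. One fragment is `N[CH:4]=O`, which holds C4 and H5. The other is `C=C(C)/[CH:5]=[NH+:6]\[CH2-:7]`, with a positive formal charge on N6 and a negative one on C7.

What should this step cost? From the structures one would expect the lone pair on N6 to push H5 off C5 as a hydride. The forecaster reasoned that C4 would be a poor acceptor of that hydride, with its amino group already donating into the carbonyl. The forecaster judged that the separated charges of the ylide fragment would be costly too. The forecaster concluded that both facts would raise the barrier and give a late transition state.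

How should the bonds move? The forecaster pictured hydride transfer to C4 as the opening move. That transfer should build tetrahedral character and negative charge on the carbonyl oxygen. Only with this charge present would C7-C4 lengthen and break. The forecaster concluded that the path would pass one transition state in two recognizable stages, and that C4-H5 would form ahead of the breaking of C7-C4.

Now the calculation. Barriers are counted from the minimum at the reactant end of the path; unless something else is named they are given in electronic energy, in the gas phase, at B3LYP-D3(BJ)/def2-SVP. Charges are IAO charges and bond orders are Wiberg bond orders in the IAO basis. The bonds to watch are C4-H5, C7-C4 and C5-H5. 2% into the stretch of the path in which the bonds change, the electronic energy at B3LYP-D3(BJ)/def2-SVP in the gas phase stands at 22.3 kcal/mol above the minimum at the reactant end of the path; C4-H5 is 2.13 Å long (bond order 0.03), C7-C4 is 1.78 Å long (0.82), C5-H5 is 1.12 Å long (0.91).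

Where does the transition state lie? The transition state comes at 49% of the stretch of the path in which the bonds change. The blind forecast that the transition state would be late holds: judged by how far the bond changes have come, the transition state is late.

How high is the saddle point? The calculation gives a barrier of 66.7 kcal/mol in electronic energy above the minimum at the reactant end of the path at B3LYP-D3(BJ)/def2-SVP in the gas phase. Beside it stands a barrier of 74.7 kcal/mol in electronic energy above the minimum at the reactant end of the path at ωB97M-V/def2-TZVP//B3LYP-D3(BJ)/def2-SVP in the gas phase. The blind forecast of 55.0 kcal/mol for the barrier in electronic energy above the minimum at the reactant end of the path at B3LYP-D3(BJ)/def2-SVP in the gas phase lies 11.7 kcal/mol under the calculated value.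

Next, the timing of the three bonds. C4-H5 is half changed at 45% of the stretch of the path in which the bonds change; C7-C4 is half changed at 45% of that stretch; C5-H5 is half changed at 45% of that stretch. On sequence, the blind forecast that C4-H5 would change before C7-C4 along the path stays open: the calculation does not settle it. As for the shape of the path, the forecast that the path would run in two stages does not hold: along the path the bonds change in one stage.

The atom to look at next is H5. 51% into the stretch of the path in which the bonds change, the electronic energy at B3LYP-D3(BJ)/def2-SVP in the gas phase stands at 66.6 kcal/mol above the minimum at the reactant end of the path; C4-H5 is 1.27 Å long (bond order 0.61), C7-C4 is 2.12 Å long (0.38), C5-H5 is 1.59 Å long (0.30). The point at 51% of that stretch is not the path's end: its energy stands 28.1 kcal/mol above the minimum at the product end of the path. The step has a 38.5 kcal/mol reaction energy in electronic energy between the minima at the two ends of the path at B3LYP-D3(BJ)/def2-SVP in the gas phase. B3LYP-D3(BJ)/def2-SVP puts this step's reaction energy too low: on the same geometries ωB97M-V/def2-TZVP gives +46.9 kcal/mol.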